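The bond to be made in `CC/[N:9]=[C:7](\C)[CH-:3][N+:1]#[C:4]c1cc(F)cc(F)c1>>CC[n:9]1[c:7](C)[cH:3][n:1][c:4]1-c1cc(F)cc(F)c1` is C4-N9, and none has to be broken. The step drawn here, read from left to right, is a ring closure of a C-imidoyl nitrile ylide to an imidazole. One molecule goes in and one comes out. The reactant is an open chain whose five backbone atoms run N9, C7, C3, N1, C4, and its two ends, N9 and C4, are the reacting atoms. N9 carries an ethyl group and is doubly bonded to C7, which bears a methyl group. C3 has one hydrogen and a formal negative charge. N1 has a formal positive charge and is triply bonded to C4. C4 carries a phenyl ring with a fluorine at each of its two meta positions. N1 carries neither hydrogen nor any group, on either side of the arrow. The product is a neutral molecule with no formal charges. It has a five-membered ring of three carbons and two nitrogens, with the fluorinated phenyl ring attached as a substituent. The new bond C4-N9 closes that ring. With C4-N9 in place, the carbon with the phenyl ring and the nitrogen with the ethyl group are ring neighbours, and C7, with its methyl group, is the other ring neighbour of N9. Drawn with alternating bonds, the ring shows further changes: C3-C7 rises to a double bond and C7-N9 drops to a single bond. In that same drawing C4-N1, triple in the reactant, is a double bond. The class is one in which one molecule becomes another; each reaction energy is the difference between the reactant and the product, each at its lowest located minimum: what the product side has, less what the reactant side has; geometries, harmonic frequencies and energies are all computed at B3LYP-D3(BJ)/def2-SVP in the gas phase; each species counts as an ideal gas at 1 atm, 298.15 K; what is called the entropy term is minus the temperature times the change of entropy: plus where entropy is lost, minus where it is gained. In electronic energy the reaction energy is -61.1 kcal/mol, in free energy -55.4 kcal/mol: this step's correction comes to +5.7 kcal/mol. Zero-point energy and thermal enthalpy give +2.3 kcal/mol of the correction, the entropy term +3.4 kcal/mol. Whatever the class, over 17,607 computed steps in which one molecule becomes another, the largest with 26 non-hydrogen atoms, the median correction is +0.1 kcal/mol, four in five from -1.6 kcal/mol to +3.1 kcal/mol; a step of an unknown class can go by the rule by the count of molecules: its electronic reaction energy alone, with a margin of 3.0 kcal/mol. In this one class 77 steps are counted: median correction +4.9 kcal/mol, four fifths of them between +3.8 kcal/mol and +5.8 kcal/mol; the step told here stands inside that range. The reaction energy in free energy of a further step of this class is estimated as its electronic reaction energy plus 4.9 kcal/mol, the margin being 1.1 kcal/mol (how far that range reaches from its median: at least four in five of the counted steps stay within that margin); what the margin covers is the correction's spread, not the error of a reaction energy. On this step the rule by the count of molecules adds nothing: -61.1 kcal/mol against -55.4 kcal/mol computed, 5.7 kcal/mol apart, outside the count's margin of 3.0 kcal/mol. By the class's rule the estimate is -61.1 kcal/mol plus 4.9 kcal/mol, or -56.2 kcal/mol: a gap of 0.8 kcal/mol to the computed -55.4 kcal/mol, inside that rule's margin of 1.1 kcal/mol; on this step the class's rule is the closer of the two.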